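`COC(=O)[C@@H](C)[c:8]1[n:2][s:9][c:7](=O)[o:6]1>>COC(=O)[C@@H](C)[C:8]#[N+:2][S-:9].O=[C:7]=[O:6]`

`C[C@H](C1CC1)[c:8]1[n:2][s:9][c:7](=O)[o:6]1>>C[C@H](C1CC1)[C:8]#[N+:2][S-:9].O=[C:7]=[O:6]`

Taken from left to right as drawn, the one reaction is a loss of carbon dioxide from a 1,3,4-oxathiazol-2-one to a nitrile sulfide and so is the other.

Both reactions share one reacting core: on the left-hand side, a single molecule with the five-membered ring of C8, N2, S9, C7 and O6, a carbonyl oxygen outside the ring on C7, and a carbon substituent on C8. On the right-hand side stand two molecules: an open chain ending in C8, N2 and S9, and carbon dioxide, made up of C7, O6 and the carbonyl oxygen. The bond changes are alike in the methoxycarbonyl member and the cyclopropyl member. C8-O6 and S9-C7 are gone, and the ring with them. No new connection between atoms appears on the right-hand side. There, C8-N2 is drawn as a triple bond, and C7-O6 rises to a double bond. N2 carries a formal positive charge and S9 a formal negative charge. The one changed group is the methoxycarbonyl group in the methoxycarbonyl member and the cyclopropyl group in the cyclopropyl member. On each side of the reaction, it stands on the carbon bonded to C8, so one carbon lies between the group and C8, and the group is further off from the other atoms whose bonds change.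

Only the kind of energy changes; level and medium stay B3LYP-D3(BJ)/def2-SVP and the gas phase; neither kind of energy has structures of its own: structures and harmonic frequencies are those of B3LYP-D3(BJ)/def2-SVP; which member has the lower, that is the more negative, reaction energy is said only for differences above 1.0 kcal/mol; both reaction energies are defined alike: the difference between the separate, relaxed molecules of the two sides, with the left-hand side subtracted; in the free energies the temperature is 298.15 K and each molecule is an ideal gas at 1 atm; one molecule ends as two in both reactions: translation and rotation are gained at the cost of vibration, a gain of entropy that the free energy counts and the electronic energy does not.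

In electronic energy the reaction energy of the methoxycarbonyl member is 17.2 kcal/mol and that of the cyclopropyl member 16.1 kcal/mol: a difference of 1.1 kcal/mol, and the cyclopropyl member lies lower.

Taken in free energy, the reaction energy is 2.9 kcal/mol in the methoxycarbonyl member's case and 1.9 kcal/mol in the cyclopropyl member's: a difference of 1.0 kcal/mol, too close to call.

Run the cyclopropyl member's reaction forwards and the methoxycarbonyl member's backwards, on paper: the energy of that exchange is the cyclopropyl member's reaction energy less the methoxycarbonyl member's.

The methoxycarbonyl member's reaction energy shifts by -14.3 kcal/mol between electronic energy and free energy; the cyclopropyl member's shifts by -14.2 kcal/mol; the difference was -1.1 kcal/mol and becomes -1.0 kcal/mol: a change of 0.1 kcal/mol.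

For this class the count runs over 189 pairs, which draw on 157 reactions: a reaction energy shifts by 14.0 kcal/mol in the median, a difference by 0.2 kcal/mol (sizes only); eight in ten differences change by 0.5 kcal/mol at most; for the 50 pairs that can be ranked in electronic energy, the ranking in free energy is the same in 43, reversed in none and too close to call in 7; this pair is part of that count.

If a further pair from the class is to be judged, take the difference as it stands in electronic energy and use that value in free energy: eight pairs out of ten stay within 0.5 kcal/mol; of the 50 ranked pairs the ranking survives in 43; single reaction energies are shifted at least twice as much, 14.0 kcal/mol against 0.2 kcal/mol in the median; what is measured is the change of the kind of energy, not the error of the harmonic treatment.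

For this pair the rule is off by 0.1 kcal/mol, a miss within the 0.5 kcal/mol that covers eight pairs in ten; the cyclopropyl member lies lower in electronic energy, while in free energy no lower member can be named.

How often such an estimate holds was counted on some computed cases of the class; for further cases it may hold less often.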